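Exam question: which bonds change in the step `COC(=O)[C:5](C)=[N+:6]=[N-:7].N#CC[N:1]=[CH2:4]>>COC(=O)[C@:5]1(C)[N:6]=[N:7][N:1](CC#N)[CH2:4]1`, how far has each come at the transition state, and how high is the barrier?

As drawn, C5 carries a methyl group and the ester group and is doubly bonded to N6, the middle atom of the diazo unit, with N7 as its terminal atom. N1 carries a methylene group bearing the cyano group and is doubly bonded to C4, a methylene end. Partner A is `COC(=O)[C:5](C)=[N+:6]=[N-:7]`, which bears C5, N6 and N7, and partner B is `[CH2:4]=[N:1]CC#N`, which bears N1 and C4. The step drawn here, read from left to right, is a 1,3-dipolar cycloaddition of a diazo compound to an imine.

Two bonds form, C5-C4 and N7-N1, so a ring of five atoms closes, running C5, N6, N7, N1, C4. C5-N6 drops to a single bond, and C4-N1 drops to a single bond. N6-N7 is drawn double on both sides. How long are the two new bonds at the transition state, and which of them has come further? Which partner gives electrons to the other?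

The optimised transition state has C5-C4 at 2.04 Å and N7-N1 at 2.14 Å at the transition state. The product closes the ring with a C5-C4 distance of 1.55 Å at the product end of the path and an N7-N1 distance of 1.37 Å. Judging how far each bond has come calls for bond orders, and here the charges are IAO charges and the bond orders are of Wiberg's kind, in the IAO basis, at B3LYP-D3(BJ)/def2-SVP. C5-C4 stands at 49% of its change in bond order at the transition state, and N7-N1 stands at 30% of its change in bond order. At the transition state, N7-N1 is less advanced than C5-C4. On average the two forming bonds stand at 39% of their change in bond order at the transition state, and this is an early transition state. Along the path the bonds change in one stage. For the bonds already present between the reacting atoms, the transition state has a C5-N6 bond order of 1.13 at the transition state, a C4-N1 bond order of 1.49 and an N6-N7 bond order of 2.34.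

Now the flow of electrons. In the calculation, partner A has given up 0.16 e of charge at the transition state, and partner B has taken up 0.16 e of charge at the transition state. The frontier orbitals offer a second view of the same question: the gap from the HOMO of partner B to the LUMO of partner A at B3LYP-D3(BJ)/def2-SVP, 5.9 eV, is larger than the gap from the HOMO of partner A to the LUMO of partner B at B3LYP-D3(BJ)/def2-SVP, 5.4 eV.

How high is the barrier? Energies are given in electronic energy at ωB97M-V/def2-TZVP//B3LYP-D3(BJ)/def2-SVP in the gas phase and a barrier is counted from the complex of the two partners, unless something else is named. For this step the calculation gives a 22.0 kcal/mol barrier in electronic energy above the complex of the two partners at ωB97M-V/def2-TZVP//B3LYP-D3(BJ)/def2-SVP in the gas phase.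

What does it cost to bend each partner into shape? The electronic distortion energy of partner A at B3LYP-D3(BJ)/def2-SVP in the gas phase, 26.8 kcal/mol, is larger than that of partner B, 11.0 kcal/mol. Counted from the separated molecules, the 26.8 kcal/mol of electronic energy to distort partner A, the 11.0 kcal/mol of electronic energy to distort partner B and the electronic interaction energy of -25.7 kcal/mol between them add up to the barrier of 12.1 kcal/mol in electronic energy above the separated molecules at B3LYP-D3(BJ)/def2-SVP in the gas phase.

Where does the step end? The ring closes with a reaction energy that comes to -17.5 kcal/mol in electronic energy between the minima at the two ends of the path at ωB97M-V/def2-TZVP//B3LYP-D3(BJ)/def2-SVP in the gas phase.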